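We take the bonds from this drawing: `CN1CCC(CC1)c1c(cc(OC)c(c1O)C(/[CH:8]=[CH:4]/c1c(cccc1OC)OC)=O)OC.o1[cH:3][cH:7][cH:9][cH:2]1>>[C@H:8]1(C(c2c(O)c(c(OC)cc2OC)C2CCN(CC2)C)=O)[C@@H:2]2O[C@@H:3]([CH:7]=[CH:9]2)[C@@H:4]1c1c(cccc1OC)OC`. C4-C3 forms and C8-C2 forms. C4-C8 becomes single, C3-C7 and C9-C2 each drop to a single bond, and C7-C9 becomes a double bond. This is a Diels-Alder reaction.

What sits on these atoms? C8 carries the ketone carbonyl. The aryl ring on that carbonyl bears a hydroxy group, two methoxy groups and a piperidine ring with a methyl group on its nitrogen. C4 carries a phenyl ring with a methoxy group on each carbon next to the point of attachment. On the furan, C3 and C2 each bear one hydrogen, and both are bonded to the ring oxygen. In the product that oxygen bridges C3 and C2.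

C8 and C4 carry different groups, whereas C3 and C2 carry the same ones. Which of the two new bonds has come further at the transition state? How much of the double bond between C4 and C8 remains there, and what has become of the furan ring? And which partner gives electrons to which? The neural network potential OrbMol v2 yielded both energies and geometries. The potential approximates ωB97M-V/def2-TZVPD. A small network taught on like steps at the potential's target DFT level corrected both geometries and energies.

One convention for what comes next: Wiberg bond orders and charges are from GFN2-xTB. C4-C3 at the saddle point, 1.93 Å, is shorter than C8-C2, 2.30 Å. The two new bonds show a bond order of 0.48 for C4-C3 in the transition state and a bond order of 0.26 for C8-C2. The alkene bond of the substrate has a bond order of 1.33 for C4-C8. Around the furan ring we find a bond order of 1.26 for C3-C7, a bond order of 1.55 for C7-C9 and a bond order of 1.34 for C9-C2.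

Now the question of electrons. The furan has given up electron density at the saddle point, and the substrate has taken up electron density at the transition state.

How high is the barrier, then? For the energies, gas-phase electronic energy is meant, measured from the complex of both partners. The calculation finds a barrier that comes to 27.4 kcal/mol. One conformer and arrangement of the partners was followed, and a lower one is not ruled out.

And once the new ring is closed? The two new bonds measure a C4-C3 distance of 1.57 Å in the path's last minimum and a C8-C2 distance of 1.57 Å at the path's product end. What is the energy balance of the step? We arrive at a -0.8 kcal/mol reaction energy, between the minima at either end. The carbonyl group on the alkene lies under the diene (endo), and the other approach is not told here.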